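Start with what you can read off the drawing, `c1ccc([C:3]([CH:4]=[C:7]=[O:9])=[O:10])cc1.FC(F)(F)[C:6]#[CH:8]>>FC(F)(F)[c:6]1[c:7](=[O:9])[cH:4][c:3](-c2ccccc2)[o:10][cH:8]1`. On the ketene side, C3 bears the phenyl ring and the carbonyl oxygen O10. Next to it stands C4, with one hydrogen, and C4 is double-bonded to C7, which carries O9. In the alkyne, C6 carries the trifluoromethyl group and C8 carries a hydrogen. The step drawn here, read from left to right, is a [4+2] cycloaddition of an alpha-oxoketene with an alkyne to a 4H-pyran-4-one. What has to happen? Two bonds form, O10-C8 and C7-C6. The drawn product has a six-membered ring. O10 ends up inside that ring, and O9 stays outside it on C7.

What would you expect from these structures alone? The forecaster reasoned that C7 was the most electrophilic atom of the ketene. The forecaster argued that the trifluoromethyl group left the alkyne electron-poor, so its electrons would be unwilling donors. Two electron-poor partners should face a barrier above what the same ketene would need with an electron-rich alkene. The stiffer alkyne was also thought to be a poorer partner than an alkene. The forecaster expected C6 to bond to C7 first, with positive character left on C8 for O10 to capture. C7-C6 should therefore run ahead of O10-C8 within a single event, through one transition state and with no intermediate. That transition state should sit midway along the path.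

Now walk the path with me. You need one convention for the energies: barriers are counted from the complex of the two partners; unless something else is named they are given in electronic energy, in the gas phase, at B3LYP-D3(BJ)/def2-SVP. You need one more for the bonds: by bond order is meant the Wiberg bond order in the IAO basis. Keep your eye on O10-C8 and C7-C6. 2% into the stretch of the path in which the bonds change, the electronic energy at B3LYP-D3(BJ)/def2-SVP in the gas phase stands at 14.2 kcal/mol above the complex of the two partners; O10-C8 is 2.30 Å long (bond order 0.08), C7-C6 is 2.61 Å long (0.05).

Where does the transition state lie? The transition state comes at 35% of the stretch of the path in which the bonds change. The blind forecast that the transition state would be central does not hold: judged by how far the bond changes have come at the transition state, 23% on average (under 40% early, over 60% late), the transition state is early; the per cent of the stretch says where it lies on the way, which is another measure.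

How high is the top? The calculation finds a barrier of 26.5 kcal/mol in electronic energy above the complex of the two partners at ωB97M-V/def2-TZVP//B3LYP-D3(BJ)/def2-SVP in the gas phase. Along the path itself you meet a barrier of 20.6 kcal/mol in electronic energy above the complex of the two partners at B3LYP-D3(BJ)/def2-SVP in the gas phase. The blind forecast of 22.0 kcal/mol for the barrier in electronic energy above the complex of the two partners at B3LYP-D3(BJ)/def2-SVP in the gas phase was 1.4 kcal/mol too high, which counts as a hit.

Do O10-C8 and C7-C6 change one after the other? The blind forecast that C7-C6 would change before O10-C8 along the path does not hold: along the path C7-C6 and O10-C8 change together. Next, the shape of the path: the forecast that the path would run in one stage holds: along the path the bonds change in one stage.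

Now go over the top and look again at O10-C8 and C7-C6. 74% into the stretch of the path in which the bonds change, the electronic energy at B3LYP-D3(BJ)/def2-SVP in the gas phase stands at 8.3 kcal/mol below the complex of the two partners; O10-C8 is 1.67 Å long (bond order 0.83), C7-C6 is 1.77 Å long (0.78). The point at 74% of that stretch is not the path's end: its energy stands 53.1 kcal/mol above the minimum at the product end of the path. The step as drawn has a reaction energy in electronic energy between the minima at the two ends of the path at B3LYP-D3(BJ)/def2-SVP in the gas phase that comes to -61.4 kcal/mol.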